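Which bonds change in `CCOC(=O)[C:9]1=[C:1](C)[CH2:6][O:4][C:5](=O)[CH2:3]1>>CCOC(=O)[C:9]([C:1](C)=[CH2:6])=[CH2:3].O=[C:5]=[O:4]`, and what becomes of the barrier of this step between two kinds of calculation?

The bonds to be broken are C3-C5 and C6-O4, and no pair of atoms that stands apart in the reactant ends up newly bonded. The step drawn here, read from left to right, is a retro-hetero-Diels-Alder loss of carbon dioxide from a 3,6-dihydro-2-pyranone to a diene.

Start with the reactant, `CCOC(=O)[C:9]1=[C:1](C)[CH2:6][O:4][C:5](=O)[CH2:3]1`. Its ring has six members: C9, C1, C6, O4, C5 and C3, with C3 joined back to C9. The one carbon-carbon double bond of the ring is C9-C1. C9 bears the ethyl ester group and C1 bears a methyl group, and the bonds to these two groups stay as they are. C6 is a methylene carbon that links C1 to the ring oxygen O4. C5 is the carbonyl carbon of the ring, joined to O4 on one side and to C3 on the other. C3 is the other methylene carbon, standing between C5 and C9.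

Now read the changes. C3-C5 breaks, and C6-O4 breaks, which cuts the ring in two places and releases C5 with both its oxygens. O4-C5 rises to a double bond. C5 now bears two double-bonded oxygens, and that unit is carbon dioxide, `O=C=O`. In the carbon fragment, C3-C9 rises to a double bond, C1-C6 rises to a double bond, and C9-C1 drops to a single bond. The new molecule is the open-chain diene `[CH2:6]=[C:1](C)[C:9](=[CH2:3])C(=O)OCC`, with methylene ends at C3 and C6.

Both barriers are electronic energies in the gas phase, counted from the reactant at its lowest located minimum, on geometries from B3LYP-D3(BJ)/def2-SVP. Between B3LYP-D3(BJ)/def2-SVP and B3LYP-D3(BJ)/def2-TZVP this step's barrier moves by -3.2 kcal/mol: from 44.7 kcal/mol to 41.5 kcal/mol. Its class, 476 steps computed alike, has a median of -2.9 kcal/mol for that change, with eight of ten from -3.5 kcal/mol to -2.3 kcal/mol: this step lies inside that span. In eight of ten or more of these steps the class's median, added to the barrier at B3LYP-D3(BJ)/def2-SVP, gave the barrier at B3LYP-D3(BJ)/def2-TZVP to within 0.6 kcal/mol: on a next step of the class computed alike allow for that much. Held against this step: the sum, 41.8 kcal/mol, lies 0.3 kcal/mol from the barrier at B3LYP-D3(BJ)/def2-TZVP, 41.5 kcal/mol: inside the allowance. On the same geometries the more reliable ωB97M-V/def2-TZVP gives this step a barrier of 50.5 kcal/mol.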